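What sits on the reacting atoms, read off the drawing of `CCC[C:9]1=[C:1](C)[N:8](C)[C:7](=[O:3])[C:2]1=O>>CCC[C:9](/[C:1](C)=[N:8]/C)=[C:2]=O.[C-:7]#[O+:3]`: a propyl group on C9, a methyl group on C1, a methyl group on N8, and a carbonyl oxygen each on C2 and C7. The step drawn here, read from left to right, is a loss of carbon monoxide from a pyrrole-2,3-dione to an imidoylketene.

The reactant has a five-membered ring. Going round it: C9, C1, N8, C7, C2, and back to C9. C9 and C1 are the two ends of the ring's carbon-carbon double bond, so the propyl group and the C-methyl group stand on alkene carbons. N8 is bonded to C1, C7 and its methyl group, which makes it a tertiary amide nitrogen. C7 is the amide carbonyl carbon and carries O3. C2 is a ketone carbon, bonded to C7 and C9, and its oxygen has no label. None of the ring atoms carries a hydrogen.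

Two bonds break: N8-C7 and C7-C2. C7 leaves the ring with O3 still on it, and the ring is gone. C7-O3 is drawn as a double bond in the reactant and as a triple bond in carbon monoxide, which has a formal minus charge on C7 and a formal plus charge on O3. The other three changes lie in the remaining chain. N8-C1 rises to a double bond, C9-C1 drops to a single bond, and C2-C9 rises to a double bond. The other product is an open chain: C2 now has two double bonds, one to C9 and one to its oxygen, and N8 bears its methyl group and a double bond to C1.

On geometries from B3LYP-D3(BJ)/def2-SVP throughout: electronic energies in the gas phase, with barriers from the reactant at its lowest located minimum. +0.1 kcal/mol: by so much this step's barrier moves from M06-2X/def2-TZVP, 49.0 kcal/mol, to ωB97M-V/def2-TZVP, 49.1 kcal/mol. Of its class 176 steps are computed alike: for them that move has a median of +0.1 kcal/mol, and eight of ten lie between -0.3 kcal/mol and +0.5 kcal/mol: this step lies inside that span. Between M06-2X/def2-TZVP and ωB97M-V/def2-TZVP the class's median move is small, +0.1 kcal/mol: on a next step of this class computed alike it is the allowance that counts: 0.4 kcal/mol around the barrier at M06-2X/def2-TZVP with the median added, as in eight of ten or more of these steps. For this step the sum is 49.1 kcal/mol and the barrier at ωB97M-V/def2-TZVP 49.1 kcal/mol: 0.0 kcal/mol apart, within the allowance; with nothing added the two barriers lie 0.1 kcal/mol apart; this step is one of the 176 steps counted.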